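The forecaster thought of the sulfur lone pair at once on seeing `CC[S:1]CC1CC1.C[C:2](=[O:9])[O:5][OH:7]>>CC[S@@:1](CC1CC1)=[O:7].C[C:2]([OH:9])=[O:5]`. It reasoned that this lone pair should attack O7 of the peroxide link while O7-O5 breaks and H7 moves over to O9. The forecaster argued that the step should go easily, because the sulfur lone pair would be soft and high-lying and the peroxide bond would be weak. It reasoned that the proton shift would stabilize the departing fragment.

How high should the climb be from two separate molecules? The forecaster judged that the ethyl group and the cyclopropylmethyl group on S1 would both release electrons and raise the nucleophilicity of sulfur. It thought the cyclopropane ring, one carbon removed from the point of attachment, would matter little electronically. The forecaster expected the methyl group on C2 to leave the peracid less electrophilic than a halogenated one, but still a competent oxidant. It reasoned that the loss of translational and rotational entropy on bringing the two molecules together would add to the free-energy barrier.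

What should the saddle point look like? The forecaster pictured the O7-O5 bond as stretched there but still clearly present. It expected the new sulfur-oxygen bond to be still long. The proton transfer should lag, with H7 remaining largely on O7 and some distance from O9. The forecaster concluded that the transition state should be early.

Now to the calculation.

As drawn, from left to right, this step is an oxidation of a sulfide or thiophene at sulfur by a peracid.

The barrier is computed for the neutral sulfide and the neutral peracid in the gas phase, so it gives no rate, and this step alone does not show how a sulfide compares with its sulfoxide.

Partner A is `CC[S:1]CC1CC1`, which bears S1, and partner B is `C[C:2](=[O:9])[O:5][OH:7]`, which bears C2, H7, O5, O7 and O9. S1-O7 and H7-O9 form; O7-H7 and O7-O5 break. The sulfur ends with O7 doubly bonded to it, and O9 ends carrying the former H7. O9 is the doubly bonded oxygen of partner B on the left of the arrow, and O5 is the doubly bonded oxygen on the right.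

How do the two sides of the reaction compare? Unless something else is named, barriers are counted from the separated molecules and given in free energy (harmonic, 1 atm), in the gas phase, at ωB97M-V/def2-TZVP//B3LYP-D3(BJ)/def2-SVP. The calculation finds a -44.0 kcal/mol reaction energy at ωB97M-V/def2-TZVP//B3LYP-D3(BJ)/def2-SVP in the gas phase, in free energy (harmonic, 1 atm), between the separate, relaxed molecules of the two sides.

How high is the climb? The electronic climb comes out as a 3.2 kcal/mol barrier at B3LYP-D3(BJ)/def2-SVP in the gas phase, in electronic energy, above the separated molecules. For the free energy, with the saddle point and the minima on both sides kept as optimised at B3LYP-D3(BJ)/def2-SVP, the barrier in free energy (harmonic, 1 atm) above the separated molecules in the gas phase comes to 13.8 kcal/mol at B3LYP-D3(BJ)/def2-SVP, 27.9 kcal/mol at M06-2X/def2-TZVP, 18.3 kcal/mol at PBE0-D3(BJ)/def2-TZVP, 24.8 kcal/mol at ωB97X-D/def2-TZVP and 24.9 kcal/mol at ωB97M-V/def2-TZVP. The blind forecast of 14.0 kcal/mol for the barrier in free energy (harmonic, 1 atm) above the separated molecules at ωB97M-V/def2-TZVP//B3LYP-D3(BJ)/def2-SVP in the gas phase turned out 10.9 kcal/mol too low.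

What does the saddle point cost each partner? The electronic distortion energy of partner B at B3LYP-D3(BJ)/def2-SVP in the gas phase, 24.6 kcal/mol, is larger than that of partner A, 0.6 kcal/mol. Set against this stands an electronic interaction energy of -21.9 kcal/mol between the two distorted partners at the transition state at B3LYP-D3(BJ)/def2-SVP in the gas phase.

How far has the peroxide link stretched? It starts from an O7-O5 distance of 1.43 Å at the reactant end of the path and stands at an O7-O5 distance of 1.82 Å at the transition state. The forecast of 1.85 Å for O7-O5 turned out 0.03 Å too long, which counts as a hit.

Where does the proton stand? On the side of O7 the path shows an O7-H7 distance of 1.00 Å at the reactant end of the path and an O7-H7 distance of 1.00 Å at the transition state. Across on O9, the optimised saddle point has an H7-O9 distance of 1.68 Å. The forecast of 1.45 Å for H7-O9 turned out 0.23 Å too short. The other end of this transfer has an H7-O9 distance of 1.01 Å at the product end of the path.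

And the sulfur? In the calculation the new bond has an S1-O7 distance of 2.17 Å at the transition state, and the far end of the path has an S1-O7 distance of 1.53 Å at the product end of the path.

What do the electrons say at this point of the path? The bond orders are of Wiberg's kind, in the IAO basis and the charges are IAO charges, at B3LYP-D3(BJ)/def2-SVP. The bond order of O7-H7 at the transition state, 0.73, is larger than that of O7-O5, 0.52. Of the two bonds that form, the bond order of H7-O9 at the transition state, 0.13, is smaller than that of S1-O7, 0.43. Within the acid part, the saddle point has a bond order of 1.31 for O5-C2 at the transition state and a bond order of 1.60 for C2-O9. Between the two molecules, partner A has given up 0.43 e of charge at the transition state, and partner B has taken up 0.43 e of charge at the transition state.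

How far has each bond come, and what does that make of the transition state? O7-O5 has made 47% of its change in bond order at the transition state, and S1-O7 has made 35% of its change in bond order. H7-O9 has made 19% of its change in bond order, and O7-H7 has made 3% of its change in bond order. The path has a single stage, and along the path O7-O5 changes before O7-H7. On average the four forming and breaking bonds stand at 26% of their change in bond order at the transition state. The blind forecast that the transition state would be early holds: the transition state is early.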